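`CC(=O)[N-:6]/[N+:8](C)=[N:2]/C.COC(=O)[CH:5]=[CH2:9]`

The bonds to be made and broken all lie among five labelled atoms, N2, N6, N8, C5 and C9, in this reaction: `CC(=O)[N-:6]/[N+:8](C)=[N:2]/C.COC(=O)[CH:5]=[CH2:9]>>COC(=O)[C@@H:5]1[N:6](C(C)=O)[N:8](C)[N:2](C)[CH2:9]1`. The step drawn here, read from left to right, is a 1,3-dipolar cycloaddition of an azimine to an alkene.

Take the left side of the arrow first. The azimine `CC(=O)[N-:6]/[N+:8](C)=[N:2]/C` is an open chain of three nitrogens. N6 at one end carries the formal negative charge and an acetyl group. N8 in the middle carries the formal positive charge and a methyl group. N2 at the other end carries a methyl group and is drawn with a double bond to N8. The alkene `COC(=O)[CH:5]=[CH2:9]` is methyl acrylate. C5 is its inner carbon, bearing one hydrogen and the methyl ester group, attached through that group's carbonyl carbon. C9 is its outer end, a methylene with two hydrogens and nothing else on it.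

As drawn, the N2 end of the chain meets the methylene end C9, and the acetyl-bearing N6 meets the ester-bearing C5. Two new bonds form, N2-C9 and N6-C5. The double bond N2-N8 drops to a single bond, and the double bond C9-C5 drops to a single bond. No hydrogen moves and no group leaves, and every atom of both molecules ends up in the one product.

That product, `COC(=O)[C@@H:5]1[N:6](C(C)=O)[N:8](C)[N:2](C)[CH2:9]1`, is a neutral five-membered ring of three nitrogens and two carbons, with the formal charges of N6 and N8 gone. C5 is now a stereocentre, and the ring holds no double bond.

Electronic energies in the gas phase, barriers from the complex of the two partners; both levels on geometries from B3LYP-D3(BJ)/def2-SVP. The barriers here count from the complex to which the two molecules first bind: at B3LYP-D3(BJ)/def2-SVP it lies 14.2 kcal/mol below them, and from them the barrier would read -1.8 kcal/mol, a negative number. One caution: in a basis of this size each partner borrows the other's basis functions once the two are close, which lowers the complex and the transition state by a few kcal/mol against the separated molecules (basis-set superposition). This step's barrier is 12.4 kcal/mol at B3LYP-D3(BJ)/def2-SVP and 15.3 kcal/mol at B3LYP-D3(BJ)/def2-TZVP: it moves by +2.9 kcal/mol. The class's own record, 186 steps computed alike: a median move of +2.9 kcal/mol, eight of ten from +2.0 kcal/mol to +3.9 kcal/mol: this step lies inside that span. A next step of this class computed alike: its barrier at B3LYP-D3(BJ)/def2-SVP plus the class's median, give or take 1.0 kcal/mol, is what to expect at B3LYP-D3(BJ)/def2-TZVP: it held in eight of ten or more of these steps. For this step too the sum came within the allowance: 15.3 kcal/mol, 0.0 kcal/mol from its barrier at B3LYP-D3(BJ)/def2-TZVP; taken as it is, the barrier at B3LYP-D3(BJ)/def2-SVP misses that at B3LYP-D3(BJ)/def2-TZVP by 2.9 kcal/mol; this step is one of the 186 steps counted.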